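`C[C:9](=O)[C@@:2]1(C)[CH:1]=[CH:5][C:4](C)=[CH:8]1`

The ring carbon C2 carries an acetyl group, bound through its carbonyl carbon C9, and a methyl group in the reaction `C[C:9](=O)[C@@:2]1(C)[CH:1]=[CH:5][C:4](C)=[CH:8]1>>C[C:9](=O)[C@@H:1]1[C:2](C)=[CH:8][C:4](C)=[CH:5]1`. The step drawn here, read from left to right, is a [1,5]-sigmatropic shift of an acyl group around a cyclopentadiene ring. The reactant is a five-membered carbon ring with one saturated ring atom, C2, which is a stereocentre with four carbon neighbours: C9, the methyl carbon, C1 and C8. Its two ring double bonds are C1-C5 and C4-C8, joined through the single bond C5-C4, and the remaining ring bond from C8 back to C2 is the single bond C2-C8. C1, a ring neighbour of C2, bears one hydrogen and no other substituent, as do C5 and C8. C4 sits between C5 and C8 and bears a methyl group. C9 keeps its carbonyl oxygen and its own methyl group through the step. The bond C9-C2 breaks and the new bond C9-C1 forms, which carries the acetyl group from C2 to its ring neighbour C1. In the same step C1-C5 drops to a single bond, C5-C4 rises to a double bond, C4-C8 drops to a single bond and C2-C8 rises to a double bond. No bond to hydrogen changes, and the methyl groups on C2 and C4 stay where they are. New in the product are the saturated ring carbon C1, a stereocentre bearing the acetyl group and one hydrogen, and the ring double bond at C2, which now bears the methyl group as its one substituent. Gas phase, electronic energies, barriers from the reactant at its lowest located minimum; the geometries come from B3LYP-D3(BJ)/def2-SVP. 26.5 kcal/mol at B3LYP/def2-SVP, 27.2 kcal/mol at B3LYP-D3(BJ)/def2-SVP: this step's barrier moves by +0.7 kcal/mol between the two. Among the 136 steps of its class computed alike the median move is +0.4 kcal/mol; between -0.3 kcal/mol and +1.2 kcal/mol lie eight of ten: this step lies inside that span. The class's median move, +0.4 kcal/mol, is small: what counts on a next step of this class computed alike is the allowance: the barrier at B3LYP/def2-SVP with the median added came within 0.8 kcal/mol of the barrier at B3LYP-D3(BJ)/def2-SVP in eight of ten or more of these steps. This step's own sum, 26.9 kcal/mol, misses its barrier at B3LYP-D3(BJ)/def2-SVP by 0.3 kcal/mol: within the allowance; without the median added the miss is 0.7 kcal/mol; this step is itself among the 136 steps counted.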